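Bonds to make and break in `CC[C@:6](CC(=O)C(F)(F)F)([CH2:5]C)[Se@:1](C)=[O:7]>>CC/[C:6](CC(=O)C(F)(F)F)=[CH:5]/C.C[Se:1][OH:7]`: H5-O7 forms, H5-C5 breaks, C6-Se1 breaks.

As drawn, from left to right, this step is a selenoxide syn elimination.

The reactant first. Se1 carries a methyl group, O7 through a drawn double bond, and C6. C6 holds three carbon substituents besides selenium: two ethyl groups and a methylene leading to a ketone carbonyl with a trifluoromethyl group on it. The two ethyl groups are identical in the plain structure; the labels single out the one containing C5. C5 is that group's methylene carbon, bonded to C6, a methyl group, H5 and one further hydrogen. H5 passes from C5 to O7, and selenium leaves C6. C5-C6 rises to a double bond, and Se1-O7 drops to a single bond. At the saddle point the reacting atoms Se1, O7, H5, C5 and C6 form a ring of five atoms. Two molecules come out. One is an alkene with its double bond at C5-C6, drawn with the methyl group on C5 trans to the ethyl group on C6. The other is a small selenium compound in which a methyl group sits on Se1, Se1 is singly bonded to O7, and O7 bears the former H5.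

The zero of every barrier is the reactant at its lowest located minimum; the barriers told here are electronic energies, all at B3LYP-D3(BJ)/def2-SVP; every structure stays as optimised in the gas phase; a solvent model changes the energy alone. This step has a barrier of 15.9 kcal/mol in the gas phase and one of 18.2 kcal/mol in a conductor-like polarizable continuum model of acetonitrile: a change of +2.3 kcal/mol. Across the 134 steps counted in this class, this change of medium moves the barrier by +2.1 kcal/mol in the median; +0.8 kcal/mol to +3.0 kcal/mol covers eight of ten steps; this step, itself counted, lies within that span. When a further step of the class is taken up, the barrier in the gas phase plus 2.1 kcal/mol serves as the estimate of the one in the conductor-like model of acetonitrile, the margin being 1.3 kcal/mol, the farthest that the span runs from its median; that margin is on the change of medium alone; more than half of the median shift is margin here (1.3 kcal/mol of 2.1 kcal/mol): the direction carries to a further step, the size much less so. Taking this step as the case, 15.9 kcal/mol plus 2.1 kcal/mol is 18.0 kcal/mol; the barrier computed in the conductor-like model of acetonitrile is 18.2 kcal/mol, a distance of 0.2 kcal/mol, inside the margin; with nothing added the gap would be 2.3 kcal/mol. B3LYP-D3(BJ)/def2-SVP puts this step's gas-phase barrier too low: on the same geometries ωB97M-V/def2-TZVP gives 23.3 kcal/mol.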